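The bonds to be made in `C=[C:1](N)[N:6]=[C:5]=N.[OH2:4]>>[H]/N=[C:5](\[NH:6][OH:4])[C:1](=C)N` are C5-C1, N6-H4 and N6-O4, and the bonds to be broken are N6-C1 and O4-H4. N6-C5 drops to a single bond. Read from the structures, the reactant on the left has C1 carrying a methylene end and an amino group, N6 joining C1 to C5, and C5 carrying a terminal nitrogen. Water brings O4 and H4. On the right, C1 is joined to C5, N6 holds O4 and the former H4, and C5 keeps its double bond to the terminal nitrogen. So C1 leaves N6 for C5, and the water is split across N6 in the same step.

The saddle point and the minima on both sides were optimised at B3LYP-D3(BJ)/def2-SVP, and each other level named here is a single point on those structures. How high does the saddle point lie above the two separated molecules? How far apart do the barriers at the different levels stand? This discussion covers the height of this one barrier, at these levels.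

What follows is electronic energy at B3LYP-D3(BJ)/def2-SVP in the gas phase wherever nothing else is named, with each barrier counted from the separated molecules. On the optimised structures, the step comes out with a barrier of 71.2 kcal/mol in electronic energy above the separated molecules at B3LYP-D3(BJ)/def2-SVP in the gas phase.

The step then has a barrier of 74.2 kcal/mol in electronic energy above the separated molecules at B3LYP/def2-SVP//B3LYP-D3(BJ)/def2-SVP in the gas phase. The calculation yields a barrier of 84.0 kcal/mol in electronic energy above the separated molecules at M06-2X/def2-TZVP//B3LYP-D3(BJ)/def2-SVP in the gas phase. A further single point brings a barrier of 79.3 kcal/mol in electronic energy above the separated molecules at ωB97M-V/def2-TZVP//B3LYP-D3(BJ)/def2-SVP in the gas phase.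

Now the shifts, in the same order. Set against B3LYP-D3(BJ)/def2-SVP, B3LYP/def2-SVP//B3LYP-D3(BJ)/def2-SVP raises the barrier, counted from the separated molecules, by 3.0 kcal/mol, both in electronic energy in the gas phase. For the next level in line, set against B3LYP-D3(BJ)/def2-SVP, M06-2X/def2-TZVP//B3LYP-D3(BJ)/def2-SVP raises the barrier, counted from the separated molecules, by 12.8 kcal/mol, both in electronic energy in the gas phase. Finally, set against B3LYP-D3(BJ)/def2-SVP, ωB97M-V/def2-TZVP//B3LYP-D3(BJ)/def2-SVP raises the barrier, counted from the separated molecules, by 8.1 kcal/mol, both in electronic energy in the gas phase.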